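What sits on or next to the reacting atoms can be read from the reaction as drawn: `COC(=O)[c:5]1c(=O)o[cH:1][cH:6][cH:9]1.C[C:2](C=O)=[CH2:3]>>COC(=O)[C@@:5]12C(=O)O[C@@H:1]([CH:6]=[CH:9]1)[C@@:2](C)(C=O)[CH2:3]2`.

As drawn, from left to right, this step is a Diels-Alder reaction of a 2-pyrone with an alkene.

Which atoms of the pyrone react? The six-membered ring of `COC(=O)[c:5]1[cH:9][cH:6][cH:1]oc1=O` holds the ring oxygen, the lactone carbonyl carbon and four carbons in a row: C5, C9, C6 and C1. The two ends of that row, C5 and C1, are the reacting carbons. C5 carries the methyl ester group and stands next to the lactone carbonyl carbon. C1 carries one hydrogen and stands next to the ring oxygen. C9 and C6, between them, carry one hydrogen each.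

Which atoms of the alkene react? In `[CH2:3]=[C:2](C)C=O` the double bond joins C2 and C3, and both of these carbons react. C2 carries a methyl group and a formyl group. C3 is a methylene end.

Which bonds change? Two bonds form: C5-C3 and C1-C2. C3-C2 drops to a single bond. In the pyrone ring, C5-C9 and C6-C1 drop to single bonds, and C9-C6 rises to a double bond.

What is new in the product, `COC(=O)[C@:5]12[CH:9]=[CH:6][C@H:1](OC1=O)[C@@:2](C)(C=O)[CH2:3]2`? A new six-membered ring runs through C5, C9, C6, C1, C2 and C3, and the lactone bridge spans C5 and C1. C5 now bears four carbons, C2 bears four carbons, and C3 is a methylene linking C2 and C5.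

Both barriers count from the separated molecules, at B3LYP-D3(BJ)/def2-SVP, with geometries and harmonic frequencies of that level, as ideal gases at 298.15 K and 1 atm each; in this class two molecules meet at the saddle point. To the electronic barrier are added the changes in zero-point energy and thermal enthalpy and the entropy term, which is minus the temperature times the change in entropy. This step's barrier is 14.3 kcal/mol in electronic energy and 29.9 kcal/mol in free energy: a correction of +15.6 kcal/mol. At the saddle point the two partners travel and tumble as one body; the free motion that is lost shows in the entropy term, +14.9 kcal/mol by itself. In the 180 steps counted for this class the median correction is +15.5 kcal/mol, four in five from +14.8 kcal/mol to +16.3 kcal/mol; this step's correction lies inside that range. With only the electronic barrier of a further step in hand: add 15.5 kcal/mol, keep 0.8 kcal/mol as margin; at least four of five counted steps lay inside. This step's own sum, 29.8 kcal/mol, misses the computed 29.9 kcal/mol by 0.1 kcal/mol: inside the margin.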